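`O=[N+]([O-])c1cccc([C@H:4]2[CH:1]=[CH:6][CH2:7][S@@:8](=O)[O:9]2)c1>>O=[N+]([O-])c1cccc(/[CH:4]=[CH:1]\[CH:6]=[CH2:7])c1.O=[S:8]=[O:9]`

`N#Cc1cccc([C@H:4]2[CH:1]=[CH:6][CH2:7][S@@:8](=O)[O:9]2)c1>>N#Cc1cccc(/[CH:4]=[CH:1]\[CH:6]=[CH2:7])c1.O=[S:8]=[O:9]`

One class holds both reactions shown: taken from left to right as drawn, either one is a retro-hetero-Diels-Alder loss of sulfur dioxide from a sultine to a diene.

A single change separates the two structures: the nitro group of the 3-nitrophenyl member is replaced by the cyano group of the 3-cyanophenyl member, at the same position of the phenyl ring. On the left-hand side of each reaction stands one molecule, a six-membered ring of C4, C1, C6, C7, S8 and O9, with a double bond between C1 and C6, an exocyclic oxygen on S8 and the substituted phenyl ring on C4. On the right-hand side stand two molecules: the open-chain diene, built on the carbon chain C4, C1, C6, C7, and sulfur dioxide, which holds S8, O9 and the formerly exocyclic oxygen. In both members C7-S8 and C4-O9 break. C1-C4 and C7-C6 each rise to a double bond, C6-C1 drops to a single bond, and O9-S8 rises to a double bond. The diene is drawn with the phenyl ring and C6 cis across the double bond between C4 and C1. The changed group stands meta to the ring carbon that carries C4, on both sides of each reaction. It sits further off from the atoms whose bonds change, with three ring carbons between it and C4.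

Either member's reaction energy is a difference between the separate, relaxed molecules of the two sides: right-hand side less left-hand side; a difference of 1.0 kcal/mol or less is too close to call; above that, the lower reaction energy is the more negative or less positive one; the structures of reactants and products were optimised once, at B3LYP-D3(BJ)/def2-SVP, and both levels use them; only the level changes; the reaction energies stay electronic and in the gas phase. The 3-nitrophenyl member has a reaction energy of 4.4 kcal/mol at B3LYP/def2-SVP, the 3-cyanophenyl member one of 1.5 kcal/mol: a difference of 2.9 kcal/mol, and the 3-cyanophenyl member lies lower. At B3LYP-D3(BJ)/def2-SVP the reaction energy of the 3-nitrophenyl member is 12.2 kcal/mol and that of the 3-cyanophenyl member 10.4 kcal/mol; the two differ by 1.8 kcal/mol, with the 3-cyanophenyl member the lower. Subtracting the 3-nitrophenyl member's reaction energy from the 3-cyanophenyl member's gives the energy of a formal exchange: the 3-cyanophenyl member's reaction forwards, the 3-nitrophenyl member's backwards. The shifts from B3LYP/def2-SVP to B3LYP-D3(BJ)/def2-SVP are +7.8 kcal/mol (the 3-nitrophenyl member) and +8.9 kcal/mol (the 3-cyanophenyl member); the difference reads -2.9 kcal/mol at B3LYP/def2-SVP and -1.8 kcal/mol at B3LYP-D3(BJ)/def2-SVP and so changes by 1.1 kcal/mol. In this class, where 306 pairs of 266 reactions are counted, one reaction energy shifts by 7.6 kcal/mol and a pair's difference by 0.2 kcal/mol (median sizes); in eight pairs out of ten the difference changes by 0.7 kcal/mol at most; a lower member can be named at B3LYP/def2-SVP in 151 pairs: at B3LYP-D3(BJ)/def2-SVP the same member is lower in 142, the other in none, and the call is too close in 9; the pairs counted for the class include this pair. If a further pair from the class is to be judged, carry the difference at B3LYP/def2-SVP over unchanged; eight times out of ten the difference at B3LYP-D3(BJ)/def2-SVP lies within 0.7 kcal/mol of that; the ranking is kept in 142 of 151 ranked pairs; one reaction energy alone shifts by 7.6 kcal/mol in the median, at least double the 0.2 kcal/mol of a difference; what is measured is the change of level, not the error of either level. For this pair the rule is off by 1.1 kcal/mol, a miss outside the 0.7 kcal/mol that covers eight pairs in ten; and the 3-cyanophenyl member keeps the lower reaction energy from B3LYP/def2-SVP to B3LYP-D3(BJ)/def2-SVP.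

How often such an estimate holds was counted on some computed cases of the class; for further cases it may hold less often.

Oxidised sulfur needs a larger basis than def2-SVP. For steps of this kind the more reliable ωB97M-V/def2-TZVP puts the reaction energy about 6 kcal/mol lower than B3LYP-D3(BJ)/def2-SVP does.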